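I start at the reactant end of the path, where every bond still stands as drawn in the aryl ether `C/C=C/COc1ccc(C2CC2)cc1`. The step to read is `C/[CH:3]=[CH:1]/[CH2:12][O:9][c:4]1[cH:7][cH:13][c:10](C2CC2)[cH:8][cH:6]1>>C[C@H:3]([CH:1]=[CH2:12])[C@H:7]1[C:4](=[O:9])[CH:6]=[CH:8][C:10](C2CC2)=[CH:13]1`. As drawn, from left to right, this step is a Claisen-type [3,3]-sigmatropic rearrangement of an allyl vinyl or allyl aryl ether, sulfide or amine.

Take the left side of that drawing atom by atom. O9 links the ring carbon C4 to the methylene carbon C12. C12 is bonded to C1, and C1 is double-bonded to C3, which carries the methyl group. C4 has C7 and C6 as its ring neighbours, and each of those two carbons carries a hydrogen. C10 stands across the ring from C4 and carries the cyclopropyl group; that three-membered ring is drawn alike on both sides.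

Now the right side. C3 is bonded to C7 and carries its methyl group and a vinyl group made of C1 and C12. C7 keeps its hydrogen and has become a saturated ring carbon. C4 is a ketone carbon with O9 as its oxygen, and the six-membered ring still holds all six of its carbons.

To follow the bonds along the way, by bond order is meant the Wiberg bond order in the IAO basis, by charge the IAO charge. Comparing the two sides, C7-C3 forms and O9-C12 breaks. C4-O9 rises to a double bond, C12-C1 rises to a double bond, and C1-C3 drops to a single bond. Inside the ring, C7-C4 and C7-C13 drop to single bonds, while C13-C10 and C8-C6 rise to double bonds.

For the energies, the level is B3LYP-D3(BJ)/def2-SVP in the gas phase, the energies are given in electronic energy and a barrier is counted from the minimum at the reactant end of the path, unless something else is named. What do C7-C3 and O9-C12 look like partway along? 50% into the stretch of the path in which the bonds change, the electronic energy at B3LYP-D3(BJ)/def2-SVP in the gas phase stands at 32.9 kcal/mol above the minimum at the reactant end of the path; C7-C3 is 2.31 Å long (bond order 0.29), O9-C12 is 2.14 Å long (0.31).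

Where does the transition state lie? The transition state is reached at 56% of the stretch of the path in which the bonds change. How high is that saddle point? The calculation gives a 33.3 kcal/mol barrier at B3LYP-D3(BJ)/def2-SVP in the gas phase, in electronic energy, above the minimum at the reactant end of the path. Beside it stands a 39.3 kcal/mol barrier at ωB97M-V/def2-TZVP//B3LYP-D3(BJ)/def2-SVP in the gas phase, in electronic energy, above the minimum at the reactant end of the path. The shape of the transition state is a chair.

Which of the two bonds has come further at that saddle point? At the transition state, O9-C12 is further along than C7-C3. And how far have the two come on average? At the transition state the two forming and breaking bonds stand, on average, at 57% of their change in bond order; under 40% counts as early and over 60% as late, so it is central; the per cent of the stretch measures something else, the place on the way.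

Do the two bonds change together or one after the other? Along the path O9-C12 changes before C7-C3. In figures, O9-C12 is half changed at 37% of the stretch of the path in which the bonds change, and C7-C3 is half changed at 65% of that stretch. The path runs in one stage.

Now look again at C7-C3 and O9-C12, this time at the far side of the saddle point. 96% into the stretch of the path in which the bonds change, the electronic energy at B3LYP-D3(BJ)/def2-SVP in the gas phase stands at 21.6 kcal/mol above the minimum at the reactant end of the path; C7-C3 is 1.70 Å long (bond order 0.83), O9-C12 is 2.53 Å long (0.04). At 96% of that stretch the path is not yet at its end: the energy there lies 6.8 kcal/mol above the minimum at the product end of the path. The step as a whole carries a 14.8 kcal/mol reaction energy at B3LYP-D3(BJ)/def2-SVP in the gas phase, in electronic energy, between the minima at the two ends of the path.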